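Propanoyl member: `CCC(=O)[C:4]1=[CH:2][CH:6]=[CH:3][S:7][C:9]1(C)C>>CCC(=O)[C:4](/[CH:2]=[CH:6]\[CH:3]=[S:7])=[C:9](C)C`. 3-cyanophenyl member: `C[C:9]1(C)[S:7][CH:3]=[CH:6][CH:2]=[C:4]1c1cccc(C#N)c1>>C[C:9](C)=[C:4](c1cccc(C#N)c1)/[CH:2]=[CH:6]\[CH:3]=[S:7]`. The two reactions shown share their class: either one, taken from left to right as drawn, is a six-electron ring opening of a 2H-thiopyran, in which the bond from sulfur to the saturated ring carbon breaks, to an open-chain thiocarbonyl compound with a cis middle double bond.

The propanoyl member and the 3-cyanophenyl member share their reacting skeleton. Each left-hand side is a six-membered ring of one sulfur and five carbons. Going round it by label: S7, C3, C6, C2, C4, C9, and back to S7. The ring's double bonds are C4-C2 and C6-C3, and C9 is the saturated ring carbon, carrying two methyl groups. Each right-hand side is an open chain of those atoms: the thiocarbonyl end is S7 and C3, then come C6 and C2, then C4, and the chain stops at C9.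

Bond bookkeeping, once for both reactions: S7-C9 breaks. S7-C3 rises to a double bond. C9-C4 rises to a double bond. C2-C6 rises to a double bond. C4-C2 drops to a single bond. C6-C3 drops to a single bond.

The one thing changed between the members is the group on C4. In the propanoyl member it is a propanoyl group, attached through its carbonyl carbon. In the 3-cyanophenyl member it is a 3-cyanophenyl group, attached through a ring carbon, with the cyano group further off, meta on that benzene ring. On both sides of each reaction the group stands on C4, itself an atom whose bonds change, and next to C2 and C9 only through C4.

Either member's reaction energy is a difference between the reactant and the product, each at its lowest located minimum: right-hand side less left-hand side; lower means further towards the negative; at 1.0 kcal/mol or less apart, two reaction energies are too close to call; the structures of reactants and products were optimised once, at B3LYP-D3(BJ)/def2-SVP, and both levels use them; what is compared throughout is the electronic reaction energy in the gas phase.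

The propanoyl member has a reaction energy of 15.6 kcal/mol at B3LYP/def2-SVP, the 3-cyanophenyl member one of 12.8 kcal/mol; the two differ by 2.8 kcal/mol, with the 3-cyanophenyl member the lower.

The propanoyl member's reaction energy at B3LYP-D3(BJ)/def2-SVP amounts to 18.3 kcal/mol, the 3-cyanophenyl member's to 15.9 kcal/mol; the 3-cyanophenyl member's reaction energy is the lower of the two, by 2.4 kcal/mol.

Subtracting the propanoyl member's reaction energy from the 3-cyanophenyl member's gives the energy of a formal exchange: the 3-cyanophenyl member's reaction forwards, the propanoyl member's backwards.

The shifts from B3LYP/def2-SVP to B3LYP-D3(BJ)/def2-SVP are +2.7 kcal/mol (the propanoyl member) and +3.1 kcal/mol (the 3-cyanophenyl member); the difference was -2.8 kcal/mol and becomes -2.4 kcal/mol: a change of 0.4 kcal/mol.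

From 242 reactions of this class 263 pairs were formed and counted: the median shift of a reaction energy is 3.0 kcal/mol in size, the median change of a difference 0.3 kcal/mol; eight in ten differences change by 1.5 kcal/mol or less; of 220 pairs with a lower member at B3LYP/def2-SVP, that member is still the lower at B3LYP-D3(BJ)/def2-SVP in 215, the other one in none, and the call is too close in 5; this pair is one of the pairs counted for the class.

For one more pair from the class, take the difference as it stands at B3LYP/def2-SVP and use that value at B3LYP-D3(BJ)/def2-SVP: eight pairs out of ten stay within 1.5 kcal/mol; the lower member stays the lower in 215 of 220 pairs that can be ranked; for a single reaction energy the median shift is 3.0 kcal/mol: at least twice a difference's 0.3 kcal/mol; the accuracy of either level is not what these counts test.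

Held against that rule, this pair's difference changes by 0.4 kcal/mol, within the rule's 1.5 kcal/mol; and the 3-cyanophenyl member keeps the lower reaction energy from B3LYP/def2-SVP to B3LYP-D3(BJ)/def2-SVP.

How often such an estimate holds was counted on some computed cases of the class; for further cases it may hold less often.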